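The problem as it is set: in `[H]/[N:3]=[C:5](\CN)[O:6][CH3:1]>>NC[C:5](=[O:6])[NH:3][CH3:1]` a methyl group stands on oxygen in the reactant and on nitrogen in the product. How high is the barrier above the reactant, and is the transition state early, central or late? The convention for the answer comes next. Bond orders (Wiberg, IAO basis) and IAO charges are ours, at B3LYP-D3(BJ)/def2-SVP on the geometries of the RGD1 data set. The saddle point and the energies are that set's own: electronic energies at B3LYP-D3/TZVP in the gas phase, each side as the set optimised it. The set assigned the saddle point to this reaction with a trained classifier, and it reports no path followed from it at a DFT level. In the set the step runs the other way round, from the side told here as the product; the barrier at the set's level is counted from the set's own energies of the saddle point and of the side told here as the reactant.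

What has to be known to begin with is which bonds change. That can be read off the drawn structures. C1-O6 breaks, and C1-N3 forms. C5-N3 drops to a single bond, and C5-O6 rises to a double bond. The reacting atoms C1, O6, C5 and N3 form a ring of four atoms at the transition state. The aminomethyl group on C5 appears unchanged on both sides.

What would a solver say from the structures alone? The forecaster pictured the methyl carbon bound to both heteroatoms at once. It reasoned that the small ring would force the angle at the migrating carbon away from the linear arrangement that a substitution at carbon prefers. The forecaster argued that this poor overlap should make the transfer costly, even though it thought the product side the more stable one. Both partial bonds to the methyl carbon were expected to be stretched. The forecaster thought the contact to nitrogen would be slightly the longer of the two, because it judged nitrogen the larger, softer partner.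

Now each question needs its number. How stretched are the two bonds? The optimised saddle point has lengths of 2.10 Å for C1-O6 and 2.18 Å for C1-N3 at the transition state. On the breaking bond: the forecast of 2.00 Å for C1-O6 is 0.10 Å shorter than the calculated value and counts as a hit. The forecast of 2.06 Å for C1-N3 is 0.12 Å shorter than the calculated value and counts as a hit.

How far has each bond changed in this one picture? By bond order, C1-O6 has made 58% of its change in bond order, and C1-N3 has made 42% of its change in bond order. On average the two forming and breaking bonds stand at 50% of their change in bond order. As to the position, this is a central transition state.

How high is the saddle point? The calculation finds a 51.8 kcal/mol barrier above the reactant. For the height: the blind forecast of 53.0 kcal/mol for the barrier lies 1.2 kcal/mol over the calculated value and counts as a hit.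

What of the two sides against each other? The step comes with a -19.9 kcal/mol reaction energy. The way back meets a reverse barrier of 71.7 kcal/mol above the product.

Answer: a barrier of 51.8 kcal/mol above the reactant at B3LYP-D3/TZVP; a central transition state.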